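`C[C@H:7]([C:6](C(F)(F)F)=[O:4])[Si:8](C)(C)C>>C/[CH:7]=[C:6](\C(F)(F)F)[O:4][Si:8](C)(C)C`

`C[C@H:7]([C:6](CC#N)=[O:4])[Si:8](C)(C)C>>C/[CH:7]=[C:6](\CC#N)[O:4][Si:8](C)(C)C`

One class holds both reactions shown: taken from left to right as drawn, either one is a 1,3-shift of a silyl group from carbon to oxygen.

One group is swapped between the two reactions: the trifluoromethyl member has a trifluoromethyl group on C6, and the cyanomethyl member has a cyanomethyl group there. Each left-hand side is a ketone with its carbonyl carbon at C6 and its oxygen at O4. Next to the carbonyl sits C7, which carries a methyl group, a hydrogen and the trimethylsilyl group, attached through Si8. Each right-hand side is a silyl enol ether, with the trimethylsilyl group now on O4 and C7 left with its methyl group and its hydrogen.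

The bond changes are the same in both members. The right-hand side has the new bond Si8-O4, and Si8-C7 is gone. C7-C6 rises to a double bond, and C6-O4 drops to a single bond.

On both sides of both reactions, the swapped group stands directly on C6, an atom whose bonds change. In the trifluoromethyl member, the carbon attached to C6 bears three fluorines. In the cyanomethyl member, the carbon attached to C6 is a methylene, and the cyano group hangs from that methylene, one atom away from C6.

Reactants and products keep the structures optimised at B3LYP-D3(BJ)/def2-SVP, at whichever level their energy is computed; the reaction energies compared are electronic ones, for the gas phase; right-hand side less left-hand side, taken between the reactant and the product, each at its lowest located minimum: that is either member's reaction energy; two reaction energies within 1.0 kcal/mol of each other are too close to call; otherwise the more negative one is named as the lower.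

The trifluoromethyl member's reaction energy at B3LYP-D3(BJ)/def2-SVP amounts to -11.6 kcal/mol, the cyanomethyl member's to -9.4 kcal/mol; the two differ by 2.2 kcal/mol, with the trifluoromethyl member the lower.

Taken at ωB97M-V/def2-TZVP, the reaction energy is -12.8 kcal/mol in the trifluoromethyl member's case and -11.0 kcal/mol in the cyanomethyl member's; the two differ by 1.8 kcal/mol, with the trifluoromethyl member the lower.

Subtracting the trifluoromethyl member's reaction energy from the cyanomethyl member's gives the energy of a formal exchange: the cyanomethyl member's reaction forwards, the trifluoromethyl member's backwards.

As the level changes, the trifluoromethyl member's reaction energy shifts by -1.2 kcal/mol, the cyanomethyl member's by -1.6 kcal/mol: the difference goes from +2.2 kcal/mol to +1.8 kcal/mol, a change of 0.4 kcal/mol.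

Within the class (196 counted pairs from 185 reactions), a reaction energy shifts by 1.6 kcal/mol in the median, a difference by 0.6 kcal/mol (sizes only); eight in ten differences change by 1.2 kcal/mol at most; ranking is possible at B3LYP-D3(BJ)/def2-SVP for 145 pairs: at ωB97M-V/def2-TZVP the ranking comes out the same in 129, opposite in none, too close to call in 16; this pair is one of the pairs counted for the class.

On a further pair from this class, carry the difference at B3LYP-D3(BJ)/def2-SVP over unchanged; eight times out of ten the difference at ωB97M-V/def2-TZVP lies within 1.2 kcal/mol of that; the lower member stays the lower in 129 of 145 pairs that can be ranked; a difference changes by 0.6 kcal/mol in the median, a reaction energy on its own shifts by 1.6 kcal/mol: at least twice as much; the accuracy of either level is not what these counts test.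

This pair's own difference changes by 0.4 kcal/mol between the two settings, within the rule's 1.2 kcal/mol; the trifluoromethyl member stays the lower member, at B3LYP-D3(BJ)/def2-SVP and at ωB97M-V/def2-TZVP.

How often such an estimate holds was counted on some computed cases of the class; for further cases it may hold less often.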